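`FC(F)(F)/[CH:6]=[CH:5]/[CH:2]=[CH2:3].O=[N+]([O-])[CH:9]=[CH2:8]`

Look at the ring of six reacting atoms that the saddle point closes: C3, C2, C5, C6, C8 and C9. Where do they come from? Four of them belong to the diene `C=C/C=C/C(F)(F)F`, written with its labels as `FC(F)(F)/[CH:6]=[CH:5]/[CH:2]=[CH2:3]`. There C6 carries the trifluoromethyl group and C3 is the free methylene end. The other two belong to the alkene `C=C[N+](=O)[O-]`, with labels `O=[N+]([O-])[CH:9]=[CH2:8]`, in which C9 bears the nitro group and C8 is a methylene carbon.

What has to happen to reach `O=[N+]([O-])[C@@H:9]1[CH2:3][CH:2]=[CH:5][C@@H:6](C(F)(F)F)[CH2:8]1`? Two new bonds are needed. C3-C9 forms, and C6-C8 forms. Inside the diene, C3-C2 drops to a single bond and C5-C6 drops to a single bond, while C2-C5 rises to a double bond. In the alkene, C9-C8 drops to a single bond. You can read the pairing of the ends off the product: the carbon with the nitro group is joined to the former methylene end of the diene, and the carbon with the trifluoromethyl group is joined to C8. The saddle point treated here is the exo one.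

Now you need an energy, and you need to know what kind it is. A word on conventions: unless something else is named, an energy here is an electronic energy at B3LYP-D3(BJ)/def2-SVP in the gas phase, and a barrier is counted from the separated molecules. The saddle point and the minima on both sides were optimised at that level, and every other level you meet below is a single point on those structures.

How high is the climb at the geometry's own level? The calculation finds a barrier of 8.8 kcal/mol in electronic energy above the separated molecules at B3LYP-D3(BJ)/def2-SVP in the gas phase. And what lies on the far side? For the product you have a -52.1 kcal/mol reaction energy in electronic energy between the separate, relaxed molecules of the two sides at B3LYP-D3(BJ)/def2-SVP in the gas phase.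

What happens to the barrier when only the basis set is exchanged? Here going from B3LYP-D3(BJ)/def2-SVP to B3LYP-D3(BJ)/6-31G(d)//B3LYP-D3(BJ)/def2-SVP, in electronic energy in the gas phase, moves the barrier, counted from the separated molecules, by 0.5 kcal/mol, which counts as about the same. Keep that second basis set and change the other part of the name; what then? In that case going from B3LYP-D3(BJ)/def2-SVP to M06-2X/6-31G(d)//B3LYP-D3(BJ)/def2-SVP, in electronic energy in the gas phase, raises the barrier, counted from the separated molecules, by 1.7 kcal/mol. The reaction energy there comes out as a -57.8 kcal/mol reaction energy in electronic energy between the separate, relaxed molecules of the two sides at M06-2X/6-31G(d)//B3LYP-D3(BJ)/def2-SVP in the gas phase.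

Two levels with the triple-zeta basis set remain. For one of them, going from B3LYP-D3(BJ)/def2-SVP to ωB97X-D/def2-TZVP//B3LYP-D3(BJ)/def2-SVP, in electronic energy in the gas phase, raises the barrier, counted from the separated molecules, by 8.6 kcal/mol. For the other, going from B3LYP-D3(BJ)/def2-SVP to ωB97M-V/def2-TZVP//B3LYP-D3(BJ)/def2-SVP, in electronic energy in the gas phase, raises the barrier, counted from the separated molecules, by 7.5 kcal/mol. Its value for the whole step is a -52.0 kcal/mol reaction energy in electronic energy between the separate, relaxed molecules of the two sides at ωB97M-V/def2-TZVP//B3LYP-D3(BJ)/def2-SVP in the gas phase.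

Do you want all five barriers side by side in your notes? Write this down: keeping the structures of the saddle point and of the minima on both sides as B3LYP-D3(BJ)/def2-SVP gave them, the barrier in electronic energy above the separated molecules in the gas phase is 8.8 kcal/mol at B3LYP-D3(BJ)/def2-SVP, 8.3 kcal/mol at B3LYP-D3(BJ)/6-31G(d), 10.6 kcal/mol at M06-2X/6-31G(d), 16.4 kcal/mol at ωB97M-V/def2-TZVP and 17.5 kcal/mol at ωB97X-D/def2-TZVP.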